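I start at the reactant end, with every bond still as drawn. The step on the page is `COC(=O)[N:4]=[N+:3]=[N-:2].FC(F)(F)OC[C:9]#[CH:6]>>COC(=O)[n:4]1[n:3][n:2][c:9](COC(F)(F)F)[cH:6]1`. I take the left side one reactant at a time. One reactant is `COC(=O)[N:4]=[N+:3]=[N-:2]`. Three nitrogens stand in a chain, N4, N3, N2, and N4 carries the ester group. N2 is the terminal nitrogen, with nothing else bonded to it. The other reactant is `FC(F)(F)OC[C:9]#[CH:6]`. Its triple bond joins C9 and C6. C6 is the terminal carbon and bears the hydrogen. C9 bears the methylene group, and that methylene leads through an oxygen to the trifluoromethyl group. That settles the left side. The step drawn here, read from left to right, is a 1,3-dipolar cycloaddition of an azide to an alkyne.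

Now the right side, `COC(=O)[n:4]1[n:3][n:2][c:9](COC(F)(F)F)[cH:6]1`. N4 is bonded to C6 there, and N2 to C9. I read that as two new bonds: N4-C6 forms, N2-C9 forms. Nothing is drawn as breaking. The ring on the right has five atoms. The ester group stays on N4, and the methylene group stays on C9. I have my map of the atoms.

I fix the convention now, ahead of any energy. Energies are given in electronic energy at B3LYP-D3(BJ)/def2-SVP in the gas phase, unless something else is named, and a barrier is counted from the complex of the two partners. By bond order is meant the Wiberg bond order in the IAO basis, by charge the IAO charge.

I watch N4-C6 and N2-C9 along the stretch in which they change. 26% of the way along the stretch of the path in which the bonds change the electronic energy at B3LYP-D3(BJ)/def2-SVP in the gas phase lies 20.5 kcal/mol above the complex of the two partners; N4-C6 measures 2.24 Å (bond order 0.20), N2-C9 measures 2.30 Å (0.20).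

Where does the transition state lie? The transition state is reached at 34% of the stretch of the path in which the bonds change.

How high does it stand? The calculation gives a barrier above the complex of the two partners, in electronic energy at B3LYP-D3(BJ)/def2-SVP in the gas phase that comes to 20.9 kcal/mol. Beside it stands a barrier above the complex of the two partners, in electronic energy at ωB97M-V/def2-TZVP//B3LYP-D3(BJ)/def2-SVP in the gas phase that comes to 25.2 kcal/mol.

How far have the two forming bonds come at that transition state? The two forming bonds have made 22% of their change in bond order at the transition state, on average: by that measure (under 40% early, over 60% late) it is early; where it lies on the way, in per cent of the stretch, is another measure.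

I commit to that and go on. The path runs in one stage.

I return to N4-C6 and N2-C9 beyond the transition state. 75% of the way along the stretch of the path in which the bonds change the electronic energy at B3LYP-D3(BJ)/def2-SVP in the gas phase lies 7.9 kcal/mol below the complex of the two partners; N4-C6 measures 1.74 Å (bond order 0.84), N2-C9 measures 1.66 Å (0.92). In the calculation, the point at 75% of that stretch is not the path's end: its energy stands 52.9 kcal/mol above the minimum at the product end of the path. The calculation puts the step at a -60.8 kcal/mol reaction energy between the minima at the two ends of the path, in electronic energy at B3LYP-D3(BJ)/def2-SVP in the gas phase.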